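`C[N+:6](=[CH2:1])[CH2-:8].C1CC1[C:2]#[CH:3]`

The ring of atoms in which the bonds change has five members, C1, N6, C8, C2 and C3, and the reaction as drawn is `C[N+:6](=[CH2:1])[CH2-:8].C1CC1[C:2]#[CH:3]>>C[N:6]1[CH2:1][CH:3]=[C:2](C2CC2)[CH2:8]1`. The step drawn here, read from left to right, is a 1,3-dipolar cycloaddition of an azomethine ylide to an alkyne. On the left, `[CH2:1]=[N+:6]([CH2-:8])C` is a small molecule, neutral overall, that carries two formal charges. N6 bears a methyl group and the positive charge and is double-bonded to the methylene carbon C1, while the other methylene carbon, C8, bears the negative charge. Its partner `[CH:3]#[C:2]C1CC1` is a terminal alkyne: C2 and C3 share the triple bond, C2 bears a cyclopropyl group and C3 a hydrogen. On the right, `C[N:6]1[CH2:1][CH:3]=[C:2](C2CC2)[CH2:8]1` is one molecule with no formal charges, built on a five-membered ring of four carbons and one nitrogen. Two bonds form: C1-C3 joins one methylene carbon to the alkyne carbon with the hydrogen, and C8-C2 joins the other methylene carbon to the alkyne carbon with the cyclopropyl group. No pair of bonded atoms comes apart. The C1-N6 bond drops to a single bond, and the C3-C2 bond drops to a double bond, the one double bond of the new ring. The cyclopropyl group stands on C2 of that double bond, and N6 is now a neutral amine nitrogen. A single level serves throughout, B3LYP-D3(BJ)/def2-SVP in the gas phase, for geometries and harmonic frequencies too; both reaction energies are taken between the separate, relaxed molecules of the two sides, the reactant side's energy being taken off the product side's; in this class two molecules become one; free energies are for ideal gases at 298.15 K, each species at 1 atm. The electronic reaction energy of this step, -85.1 kcal/mol, becomes -66.4 kcal/mol in free energy: the correction amounts to +18.7 kcal/mol. By itself the entropy term is +14.6 kcal/mol: of two molecules' translation and rotation only one molecule's is left in the product; the rest of the correction, +4.1 kcal/mol, is zero-point energy and thermal enthalpy. Leaving the class aside and counting all 22,021 computed steps in which two molecules become one, none larger than 28 non-hydrogen atoms, the median of the corrections is +18.1 kcal/mol and four in five fall between +16.1 kcal/mol and +19.7 kcal/mol; where no class is known, add 18.1 kcal/mol to the electronic reaction energy and keep a margin of 2.0 kcal/mol. That margin comes from the classes counted, most of them cycloadditions, and does not hold for every class: many steps that join two molecules add only about 15 kcal/mol. In this class by itself 482 steps are counted: a median correction of +17.9 kcal/mol, with four in five from +16.3 kcal/mol to +19.5 kcal/mol; this step's own correction lies inside that range. With the class known, add 17.9 kcal/mol to a further step's electronic reaction energy to get the one in free energy, with a margin of 1.6 kcal/mol (how far that range reaches from its median); the two margins come from how far the corrections scatter; the error of the level itself is in neither. This step by the coarser rule: -67.0 kcal/mol, against -66.4 kcal/mol from the calculation, a gap of 0.6 kcal/mol, inside that rule's margin of 2.0 kcal/mol. By the class's median, -85.1 kcal/mol plus 17.9 kcal/mol, the estimate for this step is -67.2 kcal/mol: a gap of 0.8 kcal/mol to the computed -66.4 kcal/mol, inside the class's margin of 1.6 kcal/mol; on this step the rule by the count of molecules is the closer of the two.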